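Let us stand at the board and read the drawing slowly: `CCC/[CH:2]=[N+:3]1/CCC(=O)[N-:9]1.C[N:1]=[CH2:5]>>CCC[C@H:2]1[N:3]2CCC(=O)[N:9]2[N:1](C)[CH2:5]1`. Partner A is `CCC/[CH:2]=[N+:3]1/CCC(=O)[N-:9]1`, which bears C2, N3 and N9, and partner B is `[CH2:5]=[N:1]C`, which bears N1 and C5. Take the reacting atoms one at a time. C2 carries a hydrogen and a propyl group, and a double bond joins it to N3, which holds the formal positive charge. N9 holds the formal negative charge, is bonded directly to N3, and has a carbonyl group as its other neighbour. The ring of partner A has five members: two nitrogens, two methylene groups and a carbonyl carbon. In partner B, N1 carries a methyl group, and C5 is a methylene end, double-bonded to N1.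

As drawn, from left to right, this step is a 1,3-dipolar cycloaddition of an azomethine imine to an imine. This way round is one of two ways in which these two partners could add; calculation alone does not settle which way such partners take in an experiment.

Now we mark what must change. Two bonds form, C2-C5 and N9-N1, and a new ring closes through C2, N3, N9, N1 and C5. C2-N3 drops to a single bond, and C5-N1 drops to a single bond. We fix our terms here: bond orders are Wiberg bond orders in the IAO basis and charges are IAO charges, at B3LYP-D3(BJ)/def2-SVP.

That leaves us with open questions. Which of the two new bonds has come further at the saddle point? Where does that structure lie between the two ends? Which partner gives electrons to which? How high is the climb, and where does the step end?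

We begin with the geometry. The optimised saddle point has C2-C5 at 1.85 Å and N9-N1 at 2.43 Å at the transition state. For comparison, we write beside them C2-C5 at 1.54 Å at the product end of the path and N9-N1 at 1.40 Å. This transition state is endo: the methyl group on N1 points to the side of the dipole's middle atom, N3.

Now we turn to the bonding. In the calculation, the bond order of C2-C5 at the transition state, 0.58, is larger than that of N9-N1, 0.25. The two drawn double bonds appear there with a C2-N3 bond order of 1.21 at the transition state and a C5-N1 bond order of 1.44. Next we put the two new bonds on a common scale: C2-C5 has made 59% of its change in bond order, and N9-N1 has made 26% of its change in bond order. Along the path N9-N1 lags behind C2-C5. We also note a synchronicity of 0.61 at the transition state. Placing the structure on the path, this is a central transition state. The path has a single stage.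

What about the electrons? For the frontier orbitals, the gap from the HOMO of partner B to the LUMO of partner A at B3LYP-D3(BJ)/def2-SVP, 5.4 eV, is smaller than the gap from the HOMO of partner A to the LUMO of partner B at B3LYP-D3(BJ)/def2-SVP, 5.7 eV. The charges give us the flow itself: partner A has given up 0.09 e of charge at the transition state, and partner B has taken up 0.09 e of charge at the transition state.

That brings us to the energies. The setting, unless another is named: enthalpy, ωB97M-V/def2-TZVP//B3LYP-D3(BJ)/def2-SVP, the gas phase, with a barrier measured from the separated molecules. For the climb, the calculation gives us a 24.8 kcal/mol barrier above the separated molecules, in enthalpy at ωB97M-V/def2-TZVP//B3LYP-D3(BJ)/def2-SVP in the gas phase. At the far end of the step, we arrive at a reaction energy of -11.3 kcal/mol between the separate, relaxed molecules of the two sides, in enthalpy at ωB97M-V/def2-TZVP//B3LYP-D3(BJ)/def2-SVP in the gas phase.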